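`C[CH2:7][C@H:2](C(F)(F)F)[O:1][C:5](C)=[O:9]`

I begin with the drawing. C2 carries the trifluoromethyl group, one hydrogen and the oxygen O1. Next to it sits C7, with a methyl group and the hydrogen H7. O1 links C2 to C5. C5 carries a methyl group and a double bond to O9. So this is an acetate group on C2. Here is the step as drawn: `C[CH2:7][C@H:2](C(F)(F)F)[O:1][C:5](C)=[O:9]>>C/[CH:7]=[CH:2]/C(F)(F)F.C[C:5](=[O:1])[OH:9]`. The step drawn here, read from left to right, is an ester pyrolysis (syn elimination of an acid from a carboxylic or carbonic ester).

Now the bonds. H7-O9 forms. H7-C7 breaks. C2-O1 breaks. C7-C2 rises to a double bond. O1-C5 rises to a double bond, and C5-O9 drops to a single bond. At the transition state the reacting atoms form a ring of six atoms: C7, H7, O9, C5, O1 and C2.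

I set down what a forecaster expected from these structures alone. The forecaster reasoned that the hydrogen transfer and the C2-O1 cleavage were coupled in one cycle, so no intermediate should be possible. The path should then run in one stage. The forecaster argued that the trifluoromethyl group on C2 would resist positive charge there. It reasoned that the hydrogen transfer would then be the more advanced motion. H7-C7 should therefore change earlier along the path than C2-O1. The forecaster reasoned that six atoms had to reorganise together. The same group should push the barrier somewhat above that of a simple secondary acetate. The transition state should be central.

Now I walk the path. The level is B3LYP-D3(BJ)/def2-SVP in the gas phase and the energies are given in electronic energy, unless something else is named; a barrier is counted from the minimum at the reactant end of the path. By bond order is meant the Wiberg bond order in the IAO basis, by charge the IAO charge.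

C2-O1 is my marker bond on this walk, and I keep H7-C7 and H7-O9 beside it. At 25% of the stretch of the path in which the bonds change the electronic energy at B3LYP-D3(BJ)/def2-SVP in the gas phase is 32.0 kcal/mol above the minimum at the reactant end of the path, with H7-O9 at 1.65 Å (bond order 0.09), H7-C7 at 1.09 Å (0.81), C2-O1 at 1.76 Å (0.75).

Where does the transition state lie? The transition state comes at 53% of the stretch of the path in which the bonds change. The blind forecast that the transition state would be central holds: judged by how far the bond changes have come at the transition state, 53% on average (under 40% early, over 60% late), the transition state is central; the per cent of the stretch says where it lies on the way, which is another measure.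

How many stages does the path have? The blind forecast that the path would run in one stage holds: the path runs in one stage.

Do the bonds change together or one after the other? At the transition state, C2-O1 and H7-C7 are about equally far along. C2-O1 is half changed at 49% of the stretch of the path in which the bonds change. H7-C7 is half changed at 52% of that stretch. H7-O9 is half changed at 53% of that stretch. On the sequence: the blind forecast that H7-C7 would change before C2-O1 along the path stays open: the calculation does not settle it.

How high is the top of the climb? The calculation gives a barrier in electronic energy above the minimum at the reactant end of the path at ωB97M-V/def2-TZVP//B3LYP-D3(BJ)/def2-SVP in the gas phase that comes to 51.2 kcal/mol. Beside it stands a barrier in electronic energy above the minimum at the reactant end of the path at B3LYP-D3(BJ)/def2-SVP in the gas phase that comes to 47.0 kcal/mol. The blind forecast of 50.0 kcal/mol for the barrier in electronic energy above the minimum at the reactant end of the path at B3LYP-D3(BJ)/def2-SVP in the gas phase lies 3.0 kcal/mol over the calculated value.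

I go on past the top and return to H7-O9, H7-C7 and C2-O1. At 98% of the stretch of the path in which the bonds change the electronic energy at B3LYP-D3(BJ)/def2-SVP in the gas phase is 25.7 kcal/mol above the minimum at the reactant end of the path, with H7-O9 at 0.98 Å (bond order 0.77), H7-C7 at 1.89 Å (0.05), C2-O1 at 2.25 Å (0.06).

At 98% of that stretch the path is not yet at its end: the energy there lies 16.7 kcal/mol above the minimum at the product end of the path. The step has a 9.0 kcal/mol reaction energy in electronic energy between the minima at the two ends of the path at B3LYP-D3(BJ)/def2-SVP in the gas phase.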